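Trace the step `COC[N+:7](=[CH2:4])[CH-:10][C:6]1=[C:8]([CH3:3])CCC1>>COC[N:7]([CH3:4])/[CH:10]=[C:6]1/CCC[C:8]1=[CH2:3]` from the reactant end to the product end of its path, and state where the transition state lies and how high it stands.

Answer: H3-C4 has to form and H3-C3 has to break. The reactant holds a five-membered carbon ring with a methyl group on it. In the drawing, H3 stands on C3, the carbon of that methyl group. C3 is bonded to C8, C8 is double-bonded to C6, C6 carries C10, and C10 is bonded to N7. N7 bears the formal positive charge and a double bond to C4, and C10 bears the formal negative charge. N7 also carries a methoxymethyl group, which stands unchanged in both drawings. The chain C3, C8, C6, C10, N7, C4 counts six atoms, so H3 travels between its two ends. The step drawn here, read from left to right, is a [1,6] shift of hydrogen from a methyl group, cis to the dipole on the far carbon of the vinyl group, to the methylene end of a vinyl azomethine ylide, giving an N-methyl-1-aminodiene.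

The product as drawn has C4 as the carbon of a methyl group on N7, and C3 as a methylene end on C8. It carries no formal charges. The bonds along the chain change in the same step: C3-C8 rises to a double bond and C6-C10 rises to a double bond, while C8-C6 drops to a single bond and N7-C4 drops to a single bond.

To follow H3 along the path, the terms come in here. Here the level is B3LYP-D3(BJ)/def2-SVP in the gas phase, energies are told in electronic energy and a barrier is measured from the minimum at the reactant end of the path, save where something else is named. Bond orders are Wiberg bond orders in the IAO basis. The path runs in one stage.

Take H3 and its distances to C4 and C3: the point at 3% of the stretch of the path in which the bonds change has an electronic energy at B3LYP-D3(BJ)/def2-SVP in the gas phase of 1.3 kcal/mol above the minimum at the reactant end of the path, with 1.98 Å for H3-C4 (bond order 0.09), 1.13 Å for H3-C3 (0.85).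

Where does the transition state lie? The transition state is reached at 43% of the stretch of the path in which the bonds change. How far have the two bonds to H3 changed there? The two forming and breaking bonds have made 35% of their change in bond order at the transition state, on average: by that measure (under 40% early, over 60% late) it is early; where it lies on the way, in per cent of the stretch, is another measure.

How high is the climb? The calculation gives a barrier of 4.5 kcal/mol above the minimum at the reactant end of the path, in electronic energy at B3LYP-D3(BJ)/def2-SVP in the gas phase. Beside it stands a barrier of 7.6 kcal/mol above the minimum at the reactant end of the path, in electronic energy at ωB97M-V/def2-TZVP//B3LYP-D3(BJ)/def2-SVP in the gas phase.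

Beyond the transition state, the atoms to look at are again H3, C4 and C3: the point at 98% of the stretch of the path in which the bonds change has an electronic energy at B3LYP-D3(BJ)/def2-SVP in the gas phase of 17.0 kcal/mol below the minimum at the reactant end of the path, with 1.10 Å for H3-C4 (bond order 0.89), 1.98 Å for H3-C3 (0.05). From the point at 98% of that stretch the energy has 5.1 kcal/mol yet to fall to the minimum at the product end of the path. The whole step has a reaction energy that comes to -22.1 kcal/mol between the minima at the two ends of the path, in electronic energy at B3LYP-D3(BJ)/def2-SVP in the gas phase.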